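Phenyl member: `c1ccc([CH:3]=[N+:6]=[N-:1])cc1.FC(F)[C:8]#[CH:7]>>FC(F)[C:8]1=[CH:7][C@@H:3](c2ccccc2)[N:6]=[N:1]1`

Phenylsulfonyl member: `O=S(=O)(c1ccccc1)[CH:3]=[N+:6]=[N-:1].FC(F)[C:8]#[CH:7]>>O=S(=O)(c1ccccc1)[C@H:3]1[N:6]=[N:1][C:8](C(F)F)=[CH:7]1`

The pair shown is made of two reactions of a single class: from left to right as drawn, a 1,3-dipolar cycloaddition of a diazo compound to an alkyne each time.

Same in both members: the alkyne partner on the left, `[CH:7]#[C:8]C(F)F`, with C7 as its terminal carbon and C8 as the carbon bearing the difluoromethyl group. Also the same: the diazo unit, with N1 at its end, N6 in the middle and C3 as the carbon. Left-hand side, each time: two separate molecules, a diazo compound and that alkyne. The diazo compound is `[N-:1]=[N+:6]=[CH:3]c1ccccc1` in the phenyl member and `[N-:1]=[N+:6]=[CH:3]S(=O)(=O)c1ccccc1` in the phenylsulfonyl member. Right-hand side, each time: one molecule with a five-membered ring, running C3, N6, N1, C8, C7 and back to C3.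

Two bonds form, the same two in both members: C3-C7 and N1-C8. No bond breaks outright. C3-N6 is double on the left and single on the right. C7-C8 is triple on the left and double on the right. The formal plus on N6 and the formal minus on N1 are gone on the right.

The one group that changes sits on C3. In the phenyl member, a carbon of the phenyl ring is attached directly to C3. In the phenylsulfonyl member, a sulfur is attached to C3, and that sulfur carries two oxygens and the phenyl ring. So the group stands right on an atom whose bonds change, on both sides: C3 is the diazo carbon on the left and the ring carbon bonded to N6 and C7 on the right.

Two reaction energies within 1.0 kcal/mol of each other are too close to call; otherwise the more negative one is named as the lower; neither kind of energy has structures of its own: structures and harmonic frequencies are those of B3LYP-D3(BJ)/def2-SVP; right-hand side less left-hand side, taken between the separate, relaxed molecules of the two sides: that is either member's reaction energy; the four reaction energies are computed at B3LYP-D3(BJ)/def2-SVP for the gas phase; free energy is meant at 298.15 K, with each molecule as an ideal gas at 1 atm; a product that is one molecule has less free motion than the two reactants had, and only the free energy counts that loss of entropy.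

The phenyl member's reaction energy in electronic energy amounts to -52.5 kcal/mol, the phenylsulfonyl member's to -60.8 kcal/mol; the phenylsulfonyl member's reaction energy is the lower of the two, by 8.3 kcal/mol.

Taken in free energy, the reaction energy is -35.7 kcal/mol in the phenyl member's case and -42.5 kcal/mol in the phenylsulfonyl member's; the two differ by 6.8 kcal/mol, with the phenylsulfonyl member the lower.

On paper, the phenylsulfonyl member's reaction forwards and the phenyl member's backwards add up to an exchange, whose energy is the phenylsulfonyl member's reaction energy less the phenyl member's.

The shifts from electronic energy to free energy are +16.8 kcal/mol (the phenyl member) and +18.3 kcal/mol (the phenylsulfonyl member); the difference between the two changes by 1.5 kcal/mol, from -8.3 kcal/mol to -6.8 kcal/mol.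

The count for this class covers 329 pairs built from 315 reactions: signs aside, the median is 17.5 kcal/mol for a reaction energy's shift and 0.5 kcal/mol for a difference's change, and 1.3 kcal/mol bounds the change in eight pairs out of ten; of 261 pairs with a lower member in electronic energy, that member is still the lower in free energy in 231, the other one in none, and the call is too close in 30; this pair is part of that count.

If the pair is a new one of this class, estimate the difference in free energy by the one in electronic energy; eight times out of ten the two lie within 1.3 kcal/mol; in 231 of the 261 ranked pairs the lower member stays the same; single reaction energies are shifted at least twice as much, 17.5 kcal/mol against 0.5 kcal/mol in the median; the counts compare one setting with the other and give no verdict on the harmonic treatment.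

This pair: a change of 1.5 kcal/mol in the difference, outside the 1.3 kcal/mol that covers eight pairs in ten; the ranking is the same both times: the phenylsulfonyl member lies lower in electronic energy and in free energy.

How often such an estimate holds was counted on some computed cases of the class; for further cases it may hold less often.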